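Start at the reactant end of the path, with the left side of `F[B-:1](F)([CH2:8][CH:7]=[CH2:3])[N+:9](Cc1ccoc1)=[CH2:2]>>F[B:1](F)[N:9](Cc1ccoc1)[CH2:2][CH2:3][CH:7]=[CH2:8]`, and believe only what the drawing shows.

The step drawn here, read from left to right, is a transfer of the allyl group from boron to the imine carbon within the adduct of an allylborane with an imine, over a ring of six, giving an aminoborane.

On the left, B1 carries two fluorines and a formal negative charge, and it holds a chain of three carbons through C8. That chain runs from C8 to C7, and C7 is double-bonded to the terminal carbon C3. N9, formally positive, is bonded to B1 and double-bonded to C2, and it also bears a methylene that links it to a furan ring. On the right, both charges are gone. B1 holds two fluorines and N9, and N9 has single bonds to B1, to C2 and to that methylene. C2 is now bonded to C3, and the double bond of the chain stands between C7 and C8.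

Laid side by side, the two drawings demand this much: C3-C2 forms and C8-B1 breaks. C3-C7 drops to a single bond, C7-C8 rises to a double bond, and N9-C2 drops to a single bond. Follow C3, C7, C8, B1, N9 and C2 in turn: these are six atoms, and the gap between C2 and C3 closes the ring. In the calculation those six atoms form a chair at the transition state. The furan ring and the two fluorines stand outside it.

A sceptic fixes the terms ahead of any number: here the level is B3LYP-D3(BJ)/def2-SVP in the gas phase, energies are told in electronic energy and a barrier is measured from the minimum at the reactant end of the path, save where something else is named. The same care goes for a word used below: by bond order is meant the Wiberg bond order in the IAO basis. The path runs in one stage.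

Where does the transition state lie? The transition state lies at 39% of the stretch of the path in which the bonds change. How high does it stand? For this climb the calculation finds a barrier of 5.4 kcal/mol above the minimum at the reactant end of the path, in electronic energy at B3LYP-D3(BJ)/def2-SVP in the gas phase. Beside it stands a barrier of 8.9 kcal/mol above the minimum at the reactant end of the path, in electronic energy at ωB97M-V/def2-TZVP//B3LYP-D3(BJ)/def2-SVP in the gas phase.

Now to the atoms themselves: what do C3-C2 and C8-B1 look like at that point? Once 39% of the stretch of the path in which the bonds change lies behind, the electronic energy at B3LYP-D3(BJ)/def2-SVP in the gas phase has come to 5.4 kcal/mol above the minimum at the reactant end of the path; C3-C2 measures 2.11 Å (bond order 0.43), C8-B1 measures 1.79 Å (0.61). Does that make the transition state early or late? Early or late is judged here by the bond orders: on average the two forming and breaking bonds have come 35% of their way at the transition state (early under 40%, late over 60%), which makes it early; the place on the way, in per cent of the stretch, is a second measure.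

Further along, what remains of C8-B1, and what has become of C3-C2? Once 75% of the stretch of the path in which the bonds change lies behind, the electronic energy at B3LYP-D3(BJ)/def2-SVP in the gas phase has come to 11.5 kcal/mol below the minimum at the reactant end of the path; C3-C2 measures 1.61 Å (bond order 0.92), C8-B1 measures 2.17 Å (0.20).

The path goes on beyond the point at 75% of that stretch: the energy there is still 13.3 kcal/mol above the minimum at the product end of the path. The calculation gives a reaction energy that comes to -24.8 kcal/mol between the minima at the two ends of the path, in electronic energy at B3LYP-D3(BJ)/def2-SVP in the gas phase.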